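`[CH2:1]=[O+:9][O-:7].C[C:4](c1ccccc1)=[CH2:8]>>C[C:4]1(c2ccccc2)[CH2:1][O:9][O:7][CH2:8]1`

`[CH2:1]=[O+:9][O-:7].C[C:4](C(F)(F)F)=[CH2:8]>>C[C:4]1(C(F)(F)F)[CH2:1][O:9][O:7][CH2:8]1`

The two reactions shown share their class: either one, taken from left to right as drawn, is a 1,3-dipolar cycloaddition of a carbonyl oxide to an alkene.

The phenyl member carries a phenyl group on C4 of the alkene, and the trifluoromethyl member carries a trifluoromethyl group on that atom: this is the single change between the two reactions as drawn. The left-hand side of each reaction has two separate molecules. One is the carbonyl oxide, in which C1 is double-bonded to the positively charged O9, and O9 is bonded to the negatively charged O7. The other is the alkene, with its double bond between C4 and C8. The right-hand side of each reaction has one uncharged molecule, a five-membered ring with two oxygen atoms bonded to each other. Its ring runs C4, C1, O9, O7, C8 and back to C4. The new bonds are C1-C4 and O7-C8, and they join the two molecules. C1-O9 drops to a single bond, and C4-C8 drops to a single bond. The formal charges on O9 and O7 are gone. The changed group sits directly on C4, an atom whose bonds change, on both sides of each reaction: on an alkene carbon on the left and on a ring carbon on the right.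

The four numbers rest on the structures optimised at B3LYP-D3(BJ)/def2-SVP; only the level changes; the reaction energies stay electronic and in the gas phase; right-hand side less left-hand side, taken between the separate, relaxed molecules of the two sides: that is either member's reaction energy; a difference of 1.0 kcal/mol or less is too close to call; above that, the lower reaction energy is the more negative or less positive one.

At B3LYP-D3(BJ)/def2-SVP the reaction energy of the phenyl member is -63.3 kcal/mol and that of the trifluoromethyl member -67.1 kcal/mol; the trifluoromethyl member's reaction energy is the lower of the two, by 3.8 kcal/mol.

The reaction energies at B3LYP-D3(BJ)/def2-TZVP are -56.0 kcal/mol (the phenyl member) and -59.4 kcal/mol (the trifluoromethyl member): the trifluoromethyl member is lower in reaction energy by 3.4 kcal/mol.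

The trifluoromethyl member's reaction energy less the phenyl member's equals the energy of an exchange on paper, in which the trifluoromethyl member's reaction runs forwards and the phenyl member's backwards.

Between B3LYP-D3(BJ)/def2-SVP and B3LYP-D3(BJ)/def2-TZVP the shifts in reaction energy are +7.3 kcal/mol for the phenyl member, +7.7 kcal/mol for the trifluoromethyl member; the difference between the two changes by 0.4 kcal/mol, from -3.8 kcal/mol to -3.4 kcal/mol.

Within the class (196 counted pairs from 175 reactions), 0.4 kcal/mol is the median size of a difference's change, 6.9 kcal/mol that of a reaction energy's shift; in eight pairs out of ten the change is 0.9 kcal/mol or less; for the 136 pairs that can be ranked at B3LYP-D3(BJ)/def2-SVP, the ranking at B3LYP-D3(BJ)/def2-TZVP is the same in 126, reversed in none and too close to call in 10; this pair was itself counted.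

On a further pair from this class, take the difference at B3LYP-D3(BJ)/def2-TZVP to be its value at B3LYP-D3(BJ)/def2-SVP: within 0.9 kcal/mol of that value eight times out of ten; the lower member stays the lower in 126 of 136 pairs that can be ranked; the 0.4 kcal/mol of a difference compares with 6.9 kcal/mol for a reaction energy on its own: at least double; agreement between the two settings is counted; the accuracy of either level is a separate matter.

Held against that rule, this pair's difference changes by 0.4 kcal/mol, within the rule's 0.9 kcal/mol; the trifluoromethyl member stays the lower member, at B3LYP-D3(BJ)/def2-SVP and at B3LYP-D3(BJ)/def2-TZVP.

How often such an estimate holds was counted on some computed cases of the class; for further cases it may hold less often.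

B3LYP-D3(BJ)/def2-TZVP puts the reaction energies too high: on the same geometries ωB97M-V/def2-TZVP gives -67.5 kcal/mol for the phenyl member and -70.6 kcal/mol for the trifluoromethyl member.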